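Read the two molecules as drawn. In `Cl[C:8]#[N+:2][O-:3]` a chlorine atom sits on C8, C8 is triply bonded to the positively charged N2, and N2 carries the negatively charged O3. In `CC(C)C(=O)[CH:7]=[CH2:9]` the alkene carbon C7 bears a ketone carbonyl group with an isopropyl group on its other side, while C9 is an unsubstituted methylene end.

What has to happen to reach `CC(C)C(=O)[C@H:7]1[C:8](Cl)=[N:2][O:3][CH2:9]1`? C8-C7 forms and O3-C9 forms, so a ring of five atoms closes. C8-N2 drops to a double bond, and C7-C9 drops to a single bond. The chlorine stays on C8 and the acyl group stays on C7.

How high is the saddle point, and is there one number for it or several? A convention is needed before any energy is quoted: the level is ωB97M-V/def2-TZVP//B3LYP-D3(BJ)/def2-SVP in the gas phase and the energies are given in electronic energy, unless something else is named; a barrier is counted from the separated molecules.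

Under that convention the calculation gives a barrier of 6.6 kcal/mol in electronic energy above the separated molecules at ωB97M-V/def2-TZVP//B3LYP-D3(BJ)/def2-SVP in the gas phase.

What does the next kind of energy add? Zero-point energy is the vibrational energy that a molecule keeps even in its lowest vibrational state. With it included, the same saddle point shows a barrier of 7.7 kcal/mol in electronic energy with zero-point energy above the separated molecules at ωB97M-V/def2-TZVP//B3LYP-D3(BJ)/def2-SVP in the gas phase.

And the enthalpy? For the thermal terms, going from electronic energy to enthalpy at B3LYP-D3(BJ)/def2-SVP in the gas phase moves the barrier, counted from the separated molecules, by 0.1 kcal/mol, which counts as about the same.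

How does the free energy change the count? In the harmonic treatment the result is a barrier of 21.2 kcal/mol in free energy (harmonic, 1 atm) above the separated molecules at ωB97M-V/def2-TZVP//B3LYP-D3(BJ)/def2-SVP in the gas phase.

Does the handling of the low vibrational modes matter? Treated in the other way, the computed value is a barrier of 20.6 kcal/mol in free energy (low modes after Grimme, 1 atm) above the separated molecules at ωB97M-V/def2-TZVP//B3LYP-D3(BJ)/def2-SVP in the gas phase.

Which standard state is meant? Keeping that treatment of the low modes and changing the standard state, one arrives at a barrier of 18.7 kcal/mol in free energy (low modes after Grimme, 1 M) above the separated molecules at ωB97M-V/def2-TZVP//B3LYP-D3(BJ)/def2-SVP in the gas phase.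

From where is the climb counted, and is there a second place to start? For the other starting point the optimised structures yield a barrier of 12.0 kcal/mol in electronic energy above the complex of the two partners at ωB97M-V/def2-TZVP//B3LYP-D3(BJ)/def2-SVP in the gas phase.

What becomes of the free energy from this second zero? The corresponding figure is a barrier of 13.9 kcal/mol in free energy (low modes after Grimme, 1 M) above the complex of the two partners at ωB97M-V/def2-TZVP//B3LYP-D3(BJ)/def2-SVP in the gas phase.

How far apart do the two zeros lie at the level of the geometries? There, counted from the complex of the two partners the barrier in electronic energy at B3LYP-D3(BJ)/def2-SVP in the gas phase is 7.0 kcal/mol higher than counted from the separated molecules. One caution: in a basis of this size each partner borrows the other's basis functions once the two are close, which lowers the complex and the transition state by a few kcal/mol against the separated molecules (basis-set superposition).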